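A methylene group stands next to the ring oxygen of a lactone in `C[C@@H]1C(=O)[O:3][CH2:5]1>>C[C@@H]1C(=O)[O+:3]=[C-:5]1.[H][H]`. The steps of one class all share one pattern of changing bonds between the same elements; in this step a hydrogen-hydrogen bond forms, two carbon-hydrogen bonds break and a carbon-oxygen single bond becomes a double bond; the members are steps that start from one molecule, taken from two public data sets and computed anew. In the steps of one class the same bonds change and the same ones share an atom; the members have at most 8 non-hydrogen atoms.

The reactant `C[C@H]1[CH2:5][O:3]C1=O` is a four-membered cyclic ester whose ring holds the ester oxygen, the carbonyl carbon, a methine carbon carrying a methyl group, and a methylene carbon. In the labelled drawing the ester oxygen is O3 and the methylene carbon is C5. O3 has two single bonds, one to the carbonyl carbon and one to C5. C5 has four neighbours: O3, the methine carbon, H5a and H5b. H5a and H5b are the two hydrogens of this one methylene group, and both atoms of the departing molecule come from that single carbon. C5-H5a and C5-H5b break, H5a-H5b forms, and C5-O3 rises to a double bond. H5a and H5b leave as dihydrogen, `[H][H]`. The other product is `C[C@H]1[C-:5]=[O+:3]C1=O`. In it C5 bears no hydrogen and a formal negative charge, and its remaining neighbours are the methine carbon and O3, now joined to it by the double bond. O3 bears a formal positive charge. The two formal charges cancel, and this product is neutral overall.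

The two barriers are taken from the minimum at the reactant end of the path; one level serves throughout, B3LYP-D3(BJ)/def2-SVP, for geometries and harmonic frequencies too; free energies are for an ideal gas at 1 atm, 298.15 K; in this class one molecule passes through the saddle point. The Gibbs free energy of activation is the electronic barrier plus the changes in zero-point energy and thermal enthalpy, plus the entropy term, which is minus the temperature times the change in entropy. -7.1 kcal/mol: that is the correction of this step, whose barrier is 97.0 kcal/mol in electronic energy and 89.9 kcal/mol in free energy. A lone molecule gives up neither its translation nor much of its rotation on the way up, so the entropy term stays small: -0.4 kcal/mol. The class is counted over 64 steps: their median correction is -6.5 kcal/mol, and four in five of them fall between -7.2 kcal/mol and -6.1 kcal/mol; the step told here lies inside that range. For a further step of the class: its electronic barrier less 6.5 kcal/mol, margin 0.7 kcal/mol: enough in at least four of five counted steps. Applied here the rule yields 90.5 kcal/mol, the calculation 89.9 kcal/mol; that leaves 0.6 kcal/mol, which is inside the margin.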